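Read the drawing first: on the left of `FC(F)(F)/[C:3](=[CH:7]/[C:5](c1ccccc1)=[O:4])[O:6][SiH3:9]>>FC(F)(F)[C:3](/[CH:7]=[C:5](/c1ccccc1)[O:4][SiH3:9])=[O:6]`, a trifluoromethyl group sits on C3, a phenyl ring sits on C5, and a silyl group sits on O6.

As drawn, from left to right, this step is a 1,5-shift of a silyl group between the two oxygens of a silyl enol ether of a 1,3-dicarbonyl compound.

In the reactant, C3 is double-bonded to C7, the carbon of the chain that bears a hydrogen. C7 is joined by a single bond to C5, and C5 holds O4 as a ketone oxygen, with nothing else on that oxygen. O6 is the ether oxygen, bonded to C3 and to Si9, and the silicon carries three hydrogens besides. The chain O6, C3, C7, C5, O4 therefore has an oxygen at each end. Si9 passes from O6 to O4: O6-Si9 breaks and O4-Si9 forms. The bonds of the chain change with it. C3-O6 rises to a double bond, and O4-C5 drops to a single bond. C5-C7 rises to a double bond, and C7-C3 drops to a single bond. The product is a silyl enol ether too, with its ketone at C3, next to the trifluoromethyl group, and its silylated oxygen O4 on the carbon that bears the phenyl ring. The two ends of the chain carry different groups, so reactant and product are two different molecules, isomers of one another.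

All barriers rest on electronic energies from B3LYP-D3(BJ)/def2-SVP; no structure was relaxed in a solvent model: each such model acts on the gas-phase geometries as they are; the zero of every barrier is the reactant at its lowest located minimum. From a conductor-like polarizable continuum model of acetonitrile to the SMD (solvation model based on density) continuum model of acetonitrile this step's barrier goes from 4.9 kcal/mol to 4.7 kcal/mol; that makes a shift of -0.2 kcal/mol. With 171 steps of this class counted, the median shift of the barrier is -0.2 kcal/mol; eight of ten lie between -0.3 kcal/mol and -0.2 kcal/mol; this step is one of the counted; it lies at the upper edge of that span. With a further step of the class in view, take 0.2 kcal/mol off the value in the conductor-like model of acetonitrile, and the result estimates that step's barrier in the SMD model of acetonitrile, in most cases within 0.1 kcal/mol, the farthest that the span runs from its median; that margin is on the change of model alone. For the step at hand, 4.9 kcal/mol less 0.2 kcal/mol gives 4.7 kcal/mol, the very value computed in the SMD model of acetonitrile, to the tenth; the barrier in the conductor-like model of acetonitrile, left as it is, lies 0.2 kcal/mol from the value computed in the SMD model of acetonitrile.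

How often such an estimate holds was counted on some computed cases of the class; for further cases it may hold less often.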